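`CC[C:7]#[N+:6][O-:3].O=C1C=C(Cl)C(=O)[CH:4]=[CH:9]1`

Five atoms carry all the change in this step: O3, N6 and C7 of the nitrile oxide `CCC#[N+][O-]`, and C4 and C9 of the chloroquinone `O=C1C=CC(=O)C(Cl)=C1`. At the saddle point these reacting atoms form a ring of five. With labels the whole step is `CC[C:7]#[N+:6][O-:3].O=C1C=C(Cl)C(=O)[CH:4]=[CH:9]1>>CC[C:7]1=[N:6][O:3][C@H:9]2C(=O)C=C(Cl)C(=O)[C@@H:4]12`.

Read the drawings for what has to happen. C7 bears the ethyl group and is drawn with a triple bond to N6, and N6 holds O3, which is drawn with a negative charge. C4 and C9 are the two ends of the quinone double bond that has hydrogen on both carbons; the chlorine stands on the other double bond of that ring, which takes no part. C7-C4 forms and O3-C9 forms. C7-N6 drops to a double bond, and C4-C9 drops to a single bond. The product `CC[C:7]1=[N:6][O:3][C@H:9]2C(=O)C=C(Cl)C(=O)[C@@H:4]12` is a bicycle in which the new heterocycle shares the C4-C9 edge with the six-membered ring, and both carbonyl groups are still there.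

For somebody planning the reaction the number of interest is the height of the barrier, and that number always belongs to some level of theory. The saddle point and the minima on both sides were optimised at B3LYP-D3(BJ)/def2-SVP; every other level was then applied to those structures as they stood. How does the barrier differ when the level is changed? And what does each level give for the energy of reaction?

A word on convention: unless something else is named, an energy here is an electronic energy at B3LYP-D3(BJ)/def2-SVP in the gas phase, and a barrier is counted from the separated molecules.

The shifts come before the barriers, beginning with the three levels that share the first part of their name with the geometry's own. According to the calculation, going from B3LYP-D3(BJ)/def2-SVP to B3LYP/6-31G(d)//B3LYP-D3(BJ)/def2-SVP, in electronic energy in the gas phase, raises the barrier, counted from the separated molecules, by 9.3 kcal/mol. With the correction term back in the name, going from B3LYP-D3(BJ)/def2-SVP to B3LYP-D3(BJ)/6-31G(d)//B3LYP-D3(BJ)/def2-SVP, in electronic energy in the gas phase, moves the barrier, counted from the separated molecules, by 0.6 kcal/mol, which counts as about the same. Next, going from B3LYP-D3(BJ)/def2-SVP to B3LYP-D3(BJ)/def2-TZVP//B3LYP-D3(BJ)/def2-SVP, in electronic energy in the gas phase, raises the barrier, counted from the separated molecules, by 4.4 kcal/mol.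

Two levels with other names remain. Going from B3LYP-D3(BJ)/def2-SVP to PBE0-D3(BJ)/def2-SVP//B3LYP-D3(BJ)/def2-SVP, in electronic energy in the gas phase, moves the barrier, counted from the separated molecules, by 0.3 kcal/mol, which counts as about the same. Going from B3LYP-D3(BJ)/def2-SVP to ωB97X-D/def2-SVP//B3LYP-D3(BJ)/def2-SVP, in electronic energy in the gas phase, raises the barrier, counted from the separated molecules, by 3.9 kcal/mol.

Now the barriers themselves, in the same order of levels: keeping the structures of the saddle point and of the minima on both sides as B3LYP-D3(BJ)/def2-SVP gave them, the barrier in electronic energy above the separated molecules in the gas phase is 1.0 kcal/mol at B3LYP-D3(BJ)/def2-SVP, 10.3 kcal/mol at B3LYP/6-31G(d), 0.5 kcal/mol at B3LYP-D3(BJ)/6-31G(d), 5.4 kcal/mol at B3LYP-D3(BJ)/def2-TZVP, 0.8 kcal/mol at PBE0-D3(BJ)/def2-SVP and 4.9 kcal/mol at ωB97X-D/def2-SVP.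

The energy of reaction is the other open question. The geometry's own level yields a reaction energy in electronic energy between the separate, relaxed molecules of the two sides at B3LYP-D3(BJ)/def2-SVP in the gas phase that comes to -35.0 kcal/mol. Then come a reaction energy in electronic energy between the separate, relaxed molecules of the two sides at B3LYP/6-31G(d)//B3LYP-D3(BJ)/def2-SVP in the gas phase that comes to -29.9 kcal/mol and a reaction energy in electronic energy between the separate, relaxed molecules of the two sides at B3LYP-D3(BJ)/6-31G(d)//B3LYP-D3(BJ)/def2-SVP in the gas phase that comes to -37.9 kcal/mol. The computed value after that is a reaction energy in electronic energy between the separate, relaxed molecules of the two sides at B3LYP-D3(BJ)/def2-TZVP//B3LYP-D3(BJ)/def2-SVP in the gas phase that comes to -30.2 kcal/mol. The remaining two levels supply a reaction energy in electronic energy between the separate, relaxed molecules of the two sides at PBE0-D3(BJ)/def2-SVP//B3LYP-D3(BJ)/def2-SVP in the gas phase that comes to -41.5 kcal/mol and a reaction energy in electronic energy between the separate, relaxed molecules of the two sides at ωB97X-D/def2-SVP//B3LYP-D3(BJ)/def2-SVP in the gas phase that comes to -41.5 kcal/mol. Outside that comparison, ωB97M-V/def2-TZVP, which benchmarks usually find more accurate, gives this step a reaction energy of -41.6 kcal/mol on the same geometries. ωB97M-V/def2-TZVP also gives this step a barrier of 6.4 kcal/mol, though it may overshoot there.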